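What sits on the reacting atoms of `N#CC[N:5]=[N+:1]=[N-:6].CCC[C:7]1=[CH:4]CCC1>>CCC[C@@:7]12CCC[C@@H:4]1[N:6]=[N:1][N:5]2CC#N`? N5 carries the cyanomethyl group, with its cyano group one carbon away. N1 stands between N5 and N6, and N6 carries no substituent. On the other partner, C7 bears the propyl group and C4 bears one hydrogen, and both belong to a five-membered ring. The step drawn here, read from left to right, is a 1,3-dipolar cycloaddition of an azide to an alkene. Two bonds form, N5-C7 and N6-C4, and C7-C4 and N5-N1 each drop to a single bond.

What should all this cost? The forecaster reasoned that joining C7 to the substituted N5 would pair the two more encumbered ends and cost energy. It reasoned that the cyanomethyl group would pull electron density from the azide and suit an alkene carrying only alkyl groups. It thought the ring carbons would give back some energy on going tetrahedral. One would expect a barrier somewhat above that of a simple azide with a terminal alkene. The forecaster reasoned that two new single bonds in place of the carbon-carbon pi bond should release a clear amount of energy. It expected the fused bicyclic product and the quaternary centre to trim that release.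

How high is the saddle point, and counted how? Unless something else is named, an energy here is an electronic energy at ωB97M-V/def2-TZVP on geometries from B3LYP-D3(BJ)/def2-SVP in the gas phase and a barrier is counted from the separated molecules. The calculation finds a barrier of 16.4 kcal/mol at ωB97M-V/def2-TZVP//B3LYP-D3(BJ)/def2-SVP in the gas phase, in electronic energy, above the separated molecules. The blind forecast of 24.0 kcal/mol for the barrier in electronic energy above the separated molecules at ωB97M-V/def2-TZVP//B3LYP-D3(BJ)/def2-SVP in the gas phase came out 7.6 kcal/mol too high.

Is a bare electronic energy the barrier a chemist needs? Zero-point energy comes next, with a barrier of 17.3 kcal/mol at ωB97M-V/def2-TZVP//B3LYP-D3(BJ)/def2-SVP in the gas phase, in electronic energy with zero-point energy, above the separated molecules. Enthalpy brings a barrier of 16.8 kcal/mol at ωB97M-V/def2-TZVP//B3LYP-D3(BJ)/def2-SVP in the gas phase, in enthalpy, above the separated molecules. The free energy of activation is the Gibbs energy of the transition state minus that of the starting point, the quantity that enters a rate constant. For this saddle point the calculation arrives at a barrier of 30.5 kcal/mol at ωB97M-V/def2-TZVP//B3LYP-D3(BJ)/def2-SVP in the gas phase, in free energy (harmonic, 1 atm), above the separated molecules. How much hangs on the low modes? The Grimme treatment yields a barrier of 31.1 kcal/mol at ωB97M-V/def2-TZVP//B3LYP-D3(BJ)/def2-SVP in the gas phase, in free energy (low modes after Grimme, 1 atm), above the separated molecules. And the standard state? The harmonic count there yields a barrier of 28.6 kcal/mol at ωB97M-V/def2-TZVP//B3LYP-D3(BJ)/def2-SVP in the gas phase, in free energy (harmonic, 1 M), above the separated molecules. The Grimme count yields a barrier of 29.2 kcal/mol at ωB97M-V/def2-TZVP//B3LYP-D3(BJ)/def2-SVP in the gas phase, in free energy (low modes after Grimme, 1 M), above the separated molecules.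

All of these count from the separated molecules. Where else could the count begin? The minimum at the reactant end of the path is the complex of the two partners. From that minimum the saddle point stands at a barrier of 21.3 kcal/mol at ωB97M-V/def2-TZVP//B3LYP-D3(BJ)/def2-SVP in the gas phase, in electronic energy, above the complex of the two partners. The same zero gives a barrier of 23.2 kcal/mol at ωB97M-V/def2-TZVP//B3LYP-D3(BJ)/def2-SVP in the gas phase, in free energy (low modes after Grimme, 1 atm), above the complex of the two partners.

Where does the step lead? The path shows a -30.4 kcal/mol reaction energy at ωB97M-V/def2-TZVP//B3LYP-D3(BJ)/def2-SVP in the gas phase, in electronic energy, between the minima at the two ends of the path. The geometry method shows a -26.4 kcal/mol reaction energy at B3LYP-D3(BJ)/def2-SVP in the gas phase, in electronic energy, between the minima at the two ends of the path. The step shows a -36.3 kcal/mol reaction energy at ωB97M-V/def2-TZVP//B3LYP-D3(BJ)/def2-SVP in the gas phase, in electronic energy, between the separate, relaxed molecules of the two sides. The blind forecast of -24.0 kcal/mol for the reaction energy in electronic energy between the separate, relaxed molecules of the two sides at ωB97M-V/def2-TZVP//B3LYP-D3(BJ)/def2-SVP in the gas phase came out 12.3 kcal/mol too high.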